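Which bonds have to be made and broken is read from the labels of `c1ccc([N-:1][N+:7]#[CH:2])cc1.CCO[C:8]#[CH:9]>>CCO[c:8]1[cH:2][n:7][n:1](-c2ccccc2)[cH:9]1`. The step drawn here, read from left to right, is a 1,3-dipolar cycloaddition of a nitrile imine to an alkyne. Two bonds have to be made, C2-C8 and N1-C9, and no bond between the labelled atoms is broken outright. The nitrile imine `c1ccc([N-:1][N+:7]#[CH:2])cc1` offers a chain of three atoms. C2 is its terminal carbon, bears one hydrogen and is joined by a triple bond to N7, which carries the formal positive charge. N1 carries the formal negative charge and bears the phenyl group. The alkyne `CCO[C:8]#[CH:9]` is terminal: C8 bears the ethoxy group through its oxygen, C9 bears one hydrogen, and a triple bond joins the two. The carbon end of the chain therefore bonds to the ethoxy-bearing carbon, and the nitrogen end to the hydrogen-bearing carbon. The product `CCO[c:8]1[cH:2][n:7][n:1](-c2ccccc2)[cH:9]1` is neutral as drawn and holds a new five-membered ring of C2, N7, N1, C9 and C8, with the phenyl group on N1, the ethoxy group on C8, and one hydrogen each on C2 and C9. The geometries come from B3LYP-D3(BJ)/def2-SVP; the barriers, electronic energies in the gas phase, count from the complex of the two partners. -0.3 kcal/mol: by so much this step's barrier moves from B3LYP/def2-SVP, 10.8 kcal/mol, to B3LYP-D3(BJ)/def2-SVP, 10.5 kcal/mol. In its class the 121 steps computed alike have a median move of -1.9 kcal/mol; eight of ten of those steps lie between -2.8 kcal/mol and 0.0 kcal/mol: this step lies inside that span. The barrier at B3LYP-D3(BJ)/def2-SVP of a next step computed alike is estimated by its barrier at B3LYP/def2-SVP with the class's median added, give or take 1.9 kcal/mol: of the steps counted, eight of ten or more bear that out. Taken as it is, this step's barrier at B3LYP/def2-SVP misses the one at B3LYP-D3(BJ)/def2-SVP by 0.3 kcal/mol; with the median added the sum reads 8.9 kcal/mol and misses by 1.6 kcal/mol: within the allowance; on this step the median added makes the miss larger, not smaller. This step is one of the 121 steps counted.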